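What can be read off the drawing before any energy is asked for? In `O=[N+]([O-])c1ccc([CH2:6]/[CH:8]=[CH:7]\[CH:2]=[CH2:9])cc1` the carbon C6 carries the migrating hydrogen H6, the ring with the nitro group, and the chain carbon C8. At the other end of the chain stands C9, an unsubstituted methylene end. In `O=[N+]([O-])c1ccc(/[CH:6]=[CH:8]\[CH:7]=[CH:2]/[CH3:9])cc1` the former H6 sits on C9, which has become a methyl group. The H6-C6 bond breaks and the H6-C9 bond forms. C6-C8 rises to a double bond and C8-C7 drops to a single bond. C7-C2 rises to a double bond and C2-C9 drops to a single bond. The ring, separated from the double bonds by a saturated carbon on the left side, is joined directly to them on the right.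

What would one say of the energies with only this in hand? The forecaster reasoned that the new link between ring and diene should stabilise the product. It thought that an internal, methyl-bearing double bond should be worth more than a terminal one, so the step was expected to release energy clearly. For the climb, the forecaster assumed a high intrinsic cost for a hydrogen shift of this kind. It reasoned that benzylic character at C6 and the growing conjugation should take something off that cost, and that the nitro group could help further.

Before a number can mean anything its convention has to be known: the level is ωB97M-V/def2-TZVP//B3LYP-D3(BJ)/def2-SVP in the gas phase and the energies are given in electronic energy, unless something else is named; a barrier is counted from the reactant at its lowest located minimum. How high is the saddle point, then? The calculation finds a barrier of 37.6 kcal/mol in electronic energy above the reactant at its lowest located minimum at ωB97M-V/def2-TZVP//B3LYP-D3(BJ)/def2-SVP in the gas phase. On the height of the climb, the blind forecast of 31.0 kcal/mol for the barrier in electronic energy above the reactant at its lowest located minimum at ωB97M-V/def2-TZVP//B3LYP-D3(BJ)/def2-SVP in the gas phase lies 6.6 kcal/mol under the calculated value. Between the two sides lies a -2.3 kcal/mol reaction energy in electronic energy between the separate, relaxed molecules of the two sides at ωB97M-V/def2-TZVP//B3LYP-D3(BJ)/def2-SVP in the gas phase. The blind forecast of -11.0 kcal/mol for the reaction energy in electronic energy between the separate, relaxed molecules of the two sides at ωB97M-V/def2-TZVP//B3LYP-D3(BJ)/def2-SVP in the gas phase lies 8.7 kcal/mol under the calculated value.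

Is the lowest minimum the only place to count from? Counted along the path itself, the same saddle point has a barrier of 35.5 kcal/mol in electronic energy above the minimum at the reactant end of the path at ωB97M-V/def2-TZVP//B3LYP-D3(BJ)/def2-SVP in the gas phase.

What do other levels make of the same geometries? Side by side, the barrier in electronic energy above the reactant at its lowest located minimum in the gas phase, always with the saddle point and the minima on both sides as optimised at B3LYP-D3(BJ)/def2-SVP, comes to 32.9 kcal/mol at B3LYP-D3(BJ)/def2-SVP, 33.9 kcal/mol at B3LYP-D3(BJ)/6-31G(d), 36.6 kcal/mol at M06-2X/6-311+G(d,p), 36.2 kcal/mol at M06-2X/6-31G(d) and 37.6 kcal/mol at ωB97M-V/def2-TZVP. Against the geometry's own level, in electronic energy in the gas phase, the change from B3LYP-D3(BJ)/def2-SVP to B3LYP-D3(BJ)/6-31G(d)//B3LYP-D3(BJ)/def2-SVP moves the barrier, counted from the reactant at its lowest located minimum, by 1.0 kcal/mol, which counts as about the same. With another functional, in electronic energy in the gas phase, the change from B3LYP-D3(BJ)/def2-SVP to M06-2X/6-31G(d)//B3LYP-D3(BJ)/def2-SVP raises the barrier, counted from the reactant at its lowest located minimum, by 3.2 kcal/mol. With its wider basis, in electronic energy in the gas phase, the change from B3LYP-D3(BJ)/def2-SVP to M06-2X/6-311+G(d,p)//B3LYP-D3(BJ)/def2-SVP raises the barrier, counted from the reactant at its lowest located minimum, by 3.6 kcal/mol.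

Does a surrounding medium matter? For the one solvent, going from the gas phase to the SMD (solvation model based on density) continuum model of toluene at B3LYP-D3(BJ)/def2-SVP, in electronic energy, moves the barrier, counted from the reactant at its lowest located minimum, by 0.3 kcal/mol, which counts as about the same. For the other, going from the gas phase to the SMD (solvation model based on density) continuum model of acetonitrile at B3LYP-D3(BJ)/def2-SVP, in electronic energy, moves the barrier, counted from the reactant at its lowest located minimum, by 0.7 kcal/mol, which counts as about the same.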